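I start with the structure, `FC(F)/[CH:8]=[CH:4]/[O:9][CH2:7][CH:6]=[CH2:3]`. An oxygen, O9, sits between two carbon chains. On one side O9 is bonded to C4, and C4 is doubly bonded to C8. C8 carries the difluoromethyl group. On the other side O9 is bonded to the methylene C7, then comes C6, then the terminal methylene C3, with a double bond between C6 and C3. I count the chain: C8, C4, O9, C7, C6, C3. Six atoms, a double bond at each end.

Now the product, `FC(F)[C@@H:8]([CH2:3][CH:6]=[CH2:7])[CH:4]=[O:9]`. C8 is bonded to C3 there, and O9 has let go of C7. So C8-C3 forms. O9-C7 breaks. C4-O9 rises to a double bond, which gives the aldehyde. C7-C6 rises to a double bond, which gives a new terminal alkene. C8-C4 drops to a single bond. C6-C3 drops to a single bond. C8 ends up as a stereocentre that holds the difluoromethyl group, the allyl chain and the aldehyde carbon.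

At the saddle point the reacting atoms form a ring of six atoms, and its shape is a boat. I take that as given and move on.

What I need next is an energy. How high is the barrier? And how does the number come out when other levels are applied to the same optimised structures? I fix the convention before anything else: barriers are counted from the reactant at its lowest located minimum; unless something else is named they are given in electronic energy, in the gas phase, at B3LYP-D3(BJ)/def2-SVP.

For the geometry's own level the calculation gives a barrier in electronic energy above the reactant at its lowest located minimum at B3LYP-D3(BJ)/def2-SVP in the gas phase that comes to 30.5 kcal/mol. The other side of the step lies at a reaction energy of -17.0 kcal/mol in electronic energy between the separate, relaxed molecules of the two sides at B3LYP-D3(BJ)/def2-SVP in the gas phase.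

Now I go through the names in order. I begin with the same level stripped of its dispersion term: set against B3LYP-D3(BJ)/def2-SVP, B3LYP/def2-SVP//B3LYP-D3(BJ)/def2-SVP raises the barrier, counted from the reactant at its lowest located minimum, by 3.5 kcal/mol, both in electronic energy in the gas phase. Next, the other small basis set: set against B3LYP-D3(BJ)/def2-SVP, B3LYP/6-31G(d)//B3LYP-D3(BJ)/def2-SVP raises the barrier, counted from the reactant at its lowest located minimum, by 2.0 kcal/mol, both in electronic energy in the gas phase (this shift includes the effect of dropping the dispersion correction). Then the triple-zeta basis set: set against B3LYP-D3(BJ)/def2-SVP, B3LYP-D3(BJ)/def2-TZVP//B3LYP-D3(BJ)/def2-SVP moves the barrier, counted from the reactant at its lowest located minimum, by 0.4 kcal/mol, which counts as about the same, both in electronic energy in the gas phase. I turn to the next name: set against B3LYP-D3(BJ)/def2-SVP, PBE0-D3(BJ)/def2-SVP//B3LYP-D3(BJ)/def2-SVP raises the barrier, counted from the reactant at its lowest located minimum, by 3.3 kcal/mol, both in electronic energy in the gas phase. One name is left: set against B3LYP-D3(BJ)/def2-SVP, M06-2X/6-311+G(d,p)//B3LYP-D3(BJ)/def2-SVP raises the barrier, counted from the reactant at its lowest located minimum, by 7.1 kcal/mol, both in electronic energy in the gas phase.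

I want all six barriers side by side for this one saddle point: keeping the structures of the saddle point and of the minima on both sides as B3LYP-D3(BJ)/def2-SVP gave them, the barrier in electronic energy above the reactant at its lowest located minimum in the gas phase is 30.5 kcal/mol at B3LYP-D3(BJ)/def2-SVP, 32.5 kcal/mol at B3LYP/6-31G(d), 34.0 kcal/mol at B3LYP/def2-SVP, 30.9 kcal/mol at B3LYP-D3(BJ)/def2-TZVP, 37.6 kcal/mol at M06-2X/6-311+G(d,p) and 33.8 kcal/mol at PBE0-D3(BJ)/def2-SVP.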